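At the reactant end of the path there are two partners, and no new bond exists between them yet. The step as drawn, with labels on the reacting atoms, is `C/[N+:1]([CH2-:4])=[CH:2]/C#N.N#CC[N:3]=[CH2:8]>>C[N:1]1[CH2:4][N:3](CC#N)[CH2:8][C@@H:2]1C#N`.

The step drawn here, read from left to right, is a 1,3-dipolar cycloaddition of an azomethine ylide to an imine.

The ylide `C/[N+:1]([CH2-:4])=[CH:2]/C#N` has three atoms to watch. N1, in the middle, carries a methyl group and the positive charge. C4 is a methylene end with the negative charge on it, singly bonded to N1. C2 is the other end, double-bonded to N1, and it bears one hydrogen and a cyano group. The imine `N#CC[N:3]=[CH2:8]` has a double bond between N3 and the methylene carbon C8, and N3 also carries a cyanomethyl group.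

Read from the drawing, C2 has to bond to C8 and C4 to N3. Two bonds form, C2-C8 and C4-N3, and C8-N3 and N1-C2 each drop to a single bond. The product `C[N:1]1[CH2:4][N:3](CC#N)[CH2:8][C@@H:2]1C#N` holds a five-membered ring of two nitrogen atoms and three carbon atoms. Nothing leaves: every atom of the two partners ends up in this one molecule. The methyl group stays on N1, the cyanomethyl group on N3 and the cyano group on C2. What the drawing leaves open is the way between the two sides.

The level is B3LYP-D3(BJ)/def2-SVP in the gas phase, the energies are given in electronic energy and a barrier is counted from the complex of the two partners, unless something else is named. The bond orders are of Wiberg's kind, in the IAO basis and the charges are IAO charges.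

The atoms to look at are C2 and C8, and C4 and N3. 23% into the stretch of the path in which the bonds change, the electronic energy at B3LYP-D3(BJ)/def2-SVP in the gas phase stands at 3.9 kcal/mol above the complex of the two partners; C2-C8 is 2.55 Å long (bond order 0.17), C4-N3 is 2.44 Å long (0.14).

Where does the transition state for forming C2-C8 and C4-N3 lie? The transition state lies at 43% of the stretch of the path in which the bonds change.

How high is the barrier to joining C2 with C8 and C4 with N3? In the calculation the climb comes out as a 6.1 kcal/mol barrier at B3LYP-D3(BJ)/def2-SVP in the gas phase, in electronic energy, above the complex of the two partners. The same pairing of C2 with C8 and C4 with N3 carries a 7.7 kcal/mol barrier at ωB97M-V/def2-TZVP//B3LYP-D3(BJ)/def2-SVP in the gas phase, in electronic energy, above the complex of the two partners.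

How far have the two forming bonds, C2-C8 and C4-N3, come at the transition state? At the transition state the two forming bonds stand, on average, at 32% of their change in bond order; under 40% counts as early and over 60% as late, so it is early; the per cent of the stretch measures something else, the place on the way. The calculation also has the transition state in the endo shape: the cyanomethyl group on N3, the imine's nitrogen, points to the side of N1, the dipole's middle atom. Along the path the bonds change in one stage.

Beyond the barrier, the atoms to look at are again C2 and C8, and C4 and N3. 98% into the stretch of the path in which the bonds change, the electronic energy at B3LYP-D3(BJ)/def2-SVP in the gas phase stands at 30.4 kcal/mol below the complex of the two partners; C2-C8 is 1.69 Å long (bond order 0.89), C4-N3 is 1.51 Å long (0.95).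

From the point at 98% of that stretch the energy has 8.0 kcal/mol yet to fall to the minimum at the product end of the path. For the step as drawn, the calculation finds a -38.4 kcal/mol reaction energy at B3LYP-D3(BJ)/def2-SVP in the gas phase, in electronic energy, between the minima at the two ends of the path.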